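I start at the far end of the first drawing, `C[C@@H:1]1c2noc(-c3ccc4ccccc4n3)c2C[CH2:6][N:3]1[C:2]([c:4]1ccc(F)cc1)=[O:5]`, molecule A. A quinoline hangs on an isoxazole. The isoxazole is fused to a six-membered ring, and I walk along that ring through C6 to N3. N3 also holds C1, which carries a methyl group, and C2, the carbonyl carbon. C2 holds O5 and C4, a phenyl ring with fluorine para.

Now the second drawing, `Cc1cncc2cccc(S(=O)(=O)N3CC[CH2:12][N:7]([C:10](=[O:8])[CH2:9]N)[CH2:11][C@H]3C)c12`, molecule B. I start at the methyl group on the isoquinoline and step across to the sulfonyl group. Its nitrogen sits in a seven-membered ring, and I follow that ring through C12 to N7. N7 also holds C11 and C10, the carbonyl carbon. C10 holds O8 and C9, a methylene carbon bearing an amino group.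

Each shows a turn about the bond from carbon to nitrogen in a tertiary amide. I see the same frame at both: the nitrogen is a ring member, and the carbonyl sits outside the ring. The source of energies and coordinates is OrbMol v2, a neural network potential. The neighbours are another matter. C1 carries a methyl group, while C6, C11 and C12 are methylene carbons. C4 belongs to an aromatic ring, while C9 is a methylene carbon. The molecules differ in more than the groups next to the axis.

I take the first amide now. In the form it leaves C6 of molecule A stands on the side of O5, and in the form it reaches C1 does. C2-C4 of molecule A turns as well on the way. Numbers mean gas-phase electronic energy, measured from the starting form. I find a climb of 13.5 kcal/mol to the saddle point for molecule A. One starting conformer of each molecule was followed. At the transition state C2-N3 of molecule A comes to 1.44 Å; it is 1.37 Å in the form it leaves and 1.37 Å in the form it reaches. The end of molecule A lies 1.1 kcal/mol above the start. The potential aims to copy ωB97M-V/def2-TZVPD.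

I move on to the second amide. In the form it leaves C11 of molecule B stands on the side of O8, and in the form it reaches C12 does. In the form it leaves the torsion O8-C10-N7-C12 of molecule B is about 175°, at the transition state 75°, in the form it reaches about 5°. The dihedral angle O8-C10-N7-C11 of molecule B is about -5° in the form it leaves, -75° at the saddle and about -175° in the form it reaches. At the transition state both groups on N7 of molecule B lean toward O8, one on each face of the carbonyl plane. In the form it leaves the total of the bond angles around N7 of molecule B is 360°, at the transition state about 355°, in the form it reaches 360°. C10-N7 of molecule B goes from 1.36 Å in the form it leaves to 1.43 Å in the transition state and to 1.36 Å in the form it reaches. C10-O8 of molecule B reads 1.21 Å at the transition state, against 1.22 Å in the form it leaves and 1.22 Å in the form it reaches. C10-C9 of molecule B moves from 1.53 Å through 1.51 Å in the transition structure to 1.53 Å. This turn takes a 19.2 kcal/mol barrier for molecule B. End minus start of molecule B is 0.3 kcal/mol, too little to call one the lower. One way over the top was located in each molecule, and more may exist. I set the two climbs side by side. Molecule B has the higher barrier, 5.7 kcal/mol above that of molecule A.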